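In `[CH:9]#[N+:8][NH-:4].O=C1C=CC(=O)N1C[CH:1]=[CH2:6]>>O=C1C=CC(=O)N1C[C@H:1]1[NH:4][N:8]=[CH:9][CH2:6]1`, hydrogen is the one substituent on C9 and on N4, and N8, the atom between them, bears none. The step drawn here, read from left to right, is a 1,3-dipolar cycloaddition of a nitrile imine to an alkene. The three-atom partner is `[CH:9]#[N+:8][NH-:4]`, a chain of C9, N8 and N4 with a triple bond C9-N8, a single bond N8-N4, a formal positive charge on N8 and a formal negative charge on N4. The alkene is `O=C1C=CC(=O)N1C[CH:1]=[CH2:6]`, whose double bond joins C1 and C6. C6 is a methylene end that bears two hydrogens. C1 bears one hydrogen and a methylene group, and that methylene group leads to the nitrogen of a five-membered imide ring. This ring holds two carbonyl groups, one on each side of its nitrogen, and a carbon-carbon double bond between them. The ring stands one methylene group away from C1, so none of its atoms is among those that react. Two bonds form: C9-C6 joins the carbon end of the three-atom chain to the methylene end of the alkene, and N4-C1 joins the nitrogen end of the chain to the alkene carbon that bears the substituent. C6-C1 drops to a single bond, and C9-N8 drops to a double bond. The product `O=C1C=CC(=O)N1C[C@H:1]1[NH:4][N:8]=[CH:9][CH2:6]1` has a new five-membered ring and no formal charges; N4 now bears C1 as well as its hydrogen, C9 bears C6, and C1 is a stereocentre as drawn. Geometries from B3LYP-D3(BJ)/def2-SVP; on them electronic energies in the gas phase, barriers from the complex of the two partners. The barriers here count from the complex to which the two molecules first bind: at B3LYP-D3(BJ)/def2-SVP it lies 9.9 kcal/mol below them, and from them the barrier would read -0.4 kcal/mol, a negative number. One caution: in a basis of this size each partner borrows the other's basis functions once the two are close, which lowers the complex and the transition state by a few kcal/mol against the separated molecules (basis-set superposition). This step's barrier reads 9.5 kcal/mol at B3LYP-D3(BJ)/def2-SVP and 10.4 kcal/mol at B3LYP-D3(BJ)/def2-TZVP, a move by +0.9 kcal/mol. Among the 285 steps of its class computed alike the median move is +0.7 kcal/mol; between +0.1 kcal/mol and +1.5 kcal/mol lie eight of ten: this step lies inside that span. For a next step of this class computed alike: add the class's median to the barrier at B3LYP-D3(BJ)/def2-SVP and allow for 0.8 kcal/mol: in eight of ten or more of these steps the sum lay that near the barrier at B3LYP-D3(BJ)/def2-TZVP. For this step too the sum came within the allowance: 10.2 kcal/mol, 0.2 kcal/mol from its barrier at B3LYP-D3(BJ)/def2-TZVP; without the median added the miss is 0.9 kcal/mol; this step is one of the 285 steps counted.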